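`CN(C)C(=O)[C:6]1=[C:1](Cl)[CH2:3][N:4]=[N:2][CH2:9]1`

The bonds at issue are C3-N4 and C9-N2, in the step `CN(C)C(=O)[C:6]1=[C:1](Cl)[CH2:3][N:4]=[N:2][CH2:9]1>>CN(C)C(=O)[C:6]([C:1](Cl)=[CH2:3])=[CH2:9].[N:4]#[N:2]`. The step drawn here, read from left to right, is a retro-Diels-Alder loss of dinitrogen from a 3,6-dihydropyridazine to a diene.

What does the left side hold? It holds one molecule, a six-membered ring with two neighbouring nitrogen atoms joined by a double bond. C1 and C6 form the carbon-carbon double bond of the ring. C3 links C1 to N4, and C9 links C6 to N2.

What stands on the right? There are two molecules: an open-chain diene and dinitrogen. The diene has C3 and C9 as its two methylene ends, with C1 and C6 between them. Dinitrogen consists of N2 and N4.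

What is gone, and what is new? C3-N4 breaks and C9-N2 breaks. No pair of atoms is newly joined. C3-C1 rises to a double bond, and C6-C9 rises to a double bond. C1-C6 drops to a single bond. N2-N4 is double in the ring and triple in dinitrogen.

What sits at the reacting atoms? C1 carries a chlorine atom, and C6 carries the dimethylamide group through its carbonyl carbon. C3 and C9 each carry two hydrogen atoms.

The comparison is of electronic energies in the gas phase; a reaction energy is the difference between the separate, relaxed molecules of the two sides; one set of geometries, optimised at B3LYP-D3(BJ)/def2-SVP, serves both levels. The reaction energy of this step is -32.7 kcal/mol at B3LYP/def2-SVP, -29.0 kcal/mol at B3LYP-D3(BJ)/def2-SVP, a shift of +3.7 kcal/mol. Over 345 counted steps of this class, the median shift is +3.9 kcal/mol, with eight of ten between +3.3 kcal/mol and +5.6 kcal/mol; this step, one of those counted, lies inside that span. Given a further step of the class, the reaction energy at B3LYP-D3(BJ)/def2-SVP is estimated as the one at B3LYP/def2-SVP plus 3.9 kcal/mol, with a margin of 1.7 kcal/mol (how far that span reaches from its median); that margin is on the change of level alone. Applied to this step, the rule turns -32.7 kcal/mol into -28.8 kcal/mol (plus 3.9 kcal/mol); the calculation at B3LYP-D3(BJ)/def2-SVP has -29.0 kcal/mol; the difference, 0.2 kcal/mol, is inside the margin. On the same geometries the more reliable ωB97M-V/def2-TZVP gives this step a reaction energy of -35.2 kcal/mol.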